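Reading the groups off the drawn reaction, `C[SiH:7](C)[C@H:4]1[CH:2]=[CH:1][CH:5]=[C:8]1c1ccc(F)cc1>>C[SiH:7](C)[C@@:8]1(c2ccc(F)cc2)[CH:4]=[CH:2][CH:1]=[CH:5]1`, C4 is the saturated ring carbon: it carries one hydrogen and the dimethylsilyl group, whose silicon Si7 has its own hydrogen and two methyl groups. Right beside C4 in the ring sits C8, which carries the para-fluorophenyl group and no hydrogen. The remaining ring atoms, C2, C1 and C5, each carry one hydrogen and no other group.

Note to self: the ring is a cyclopentadiene, five carbons on both sides of the arrow. On the left, the ring double bonds are C1-C2 and C8-C5, and C4 is joined to its two ring neighbours by single bonds. On the right, C8 is the saturated ring carbon and holds the silicon group and the aryl ring, C4 has one hydrogen and a double bond to C2, and the other double bond is C5-C1. The two arms of the ring leaving C8 now read alike as drawn: C4 then C2 on one side, C5 then C1 on the other.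

So this is a shift of the silicon group from one ring carbon to its neighbour. Exactly one bond forms and one breaks, both at silicon. The two ring double bonds change place, and the five-membered skeleton stays whole. The fluorophenyl ring, the methyl groups and every hydrogen remain on the atoms that carry them on the left.

How high is the barrier to this shift?

Each number in a solvent rests on single points at the gas-phase geometries, in electronic energy at B3LYP-D3(BJ)/def2-SVP, and is set against the gas phase; the barrier is counted from the minimum at the reactant end of the path; up to 0.5 kcal/mol counts as about the same. For the shift of Si7 from C4 to C8 the calculation finds a barrier of 16.4 kcal/mol in the gas phase. In acetonitrile the conductor-like model lowers the barrier by 0.1 kcal/mol and SMD lowers it by 0.2 kcal/mol: both count as about the same as in the gas phase. In toluene the conductor-like model lowers the barrier by 0.1 kcal/mol and SMD leaves it unchanged to the tenth of a kcal/mol: both count as about the same as in the gas phase. Between the two solvents in the conductor-like model the barrier differs by 0.0 kcal/mol, which counts as about the same. By charge is meant the IAO charge. The labelled atoms are the silicon Si7 and the ring carbons C1, C2, C4, C5 and C8: at them Si7-C8 forms, Si7-C4 breaks, C4-C2 rises to a double bond, C5-C1 rises to a double bond, C8-C5 drops to a single bond and C1-C2 drops to a single bond. At the transition state the labelled atoms bear about as much charge, signs aside, as at the reactant end of the path. Of every 100 steps computed alike whose labelled atoms bear about as much charge, signs aside, at the transition state, acetonitrile in the conductor-like model lowers the barrier in 46, leaves it about the same in 36 and raises it in 18: this step is one of the 36 with about the same barrier; in SMD acetonitrile leaves this step's barrier about the same.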